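Student: For `O=C(C(F)(F)F)[C:7]#[N+:3][S-:1].CC[C:6](C1CC1)=[O:9]>>CC[C@:6]1(C2CC2)[C:7](C(=O)C(F)(F)F)=[N:3][S:1][O:9]1`, which bonds have to be made and broken, and how high is the barrier?

Tutor: Two bonds have to be made, C7-C6 and S1-O9. Two others lose one bond each in the drawing: C7-N3 goes from triple to double, and C6-O9 drops to a single bond. The step drawn here, read from left to right, is a 1,3-dipolar cycloaddition of a nitrile sulfide to a carbonyl group. This way round is one of two ways in which these two partners could add; calculation alone does not settle which way such partners take in an experiment.

Take the left-hand molecule as a chain of three atoms, C7, N3 and S1. C7 is triply bonded to N3, N3 carries the formal positive charge, and S1, at the end of the chain, carries the formal negative charge and has N3 as its one neighbour. The other substituent on C7 is a trifluoroacetyl group, whose carbonyl carbon is joined directly to C7 and bears the three fluorines on its neighbouring carbon. The partner is ethyl cyclopropyl ketone. Its carbonyl carbon, C6, bears an ethyl group and a cyclopropyl group, and O9 is bonded to C6 alone.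

New in the product is a five-membered ring made of C6, C7, N3, S1 and O9, and the formal charges are gone. C6 now bears four different groups, namely C7, O9, ethyl and cyclopropyl, and is drawn with one configuration. S1 now has two neighbours, N3 and O9.

Geometries from B3LYP-D3(BJ)/def2-SVP; on them electronic energies in the gas phase, barriers from the separated molecules. The barrier of this step: 14.9 kcal/mol at B3LYP-D3(BJ)/def2-SVP; 17.8 kcal/mol at ωB97M-V/def2-TZVP; the move, +2.9 kcal/mol. Computed alike, 52 steps of its class show a median move of +3.0 kcal/mol; the middle eight tenths reach from +2.0 kcal/mol to +4.0 kcal/mol: this step lies inside that span. The class's median added to the barrier at B3LYP-D3(BJ)/def2-SVP estimates the barrier at ωB97M-V/def2-TZVP for a next step computed alike, 1.0 kcal/mol being the allowance: among the steps counted the allowance covered eight of ten or more. With nothing added this step's barriers at B3LYP-D3(BJ)/def2-SVP and at ωB97M-V/def2-TZVP lie 2.9 kcal/mol apart; after the median is added the sum, 17.9 kcal/mol, stands 0.1 kcal/mol away, within the allowance. This step is not among the 52 steps counted.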